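Note to self, reading the drawing of `C[S@:7](=[O:1])[C:3]1(c2ccccc2)CCC[CH2:6]1>>C[S:7][OH:1].c1ccc([C:3]2=[CH:6]CCC2)cc1`: C3 is a ring carbon bearing a phenyl group and the methylsulfinyl group, and its ring neighbour C6 carries two hydrogens, one of them named H6. As drawn, from left to right, this step is a sulfoxide syn elimination.

The left side is one molecule, a sulfoxide. Its sulfur S7 holds a methyl group, the doubly bonded oxygen O1 and the ring carbon C3, and it is drawn as a stereocentre. The carbocycle in this molecule is a five-membered ring. No formal charges are drawn on either side of the step.

The right side is two separate molecules. One is methanesulfenic acid, a small molecule in which S7 is bonded to a methyl group and by a single bond to O1, with the former H6 on O1. The other is a phenyl-substituted cyclopentene, with the phenyl group on C3 and one hydrogen on C6.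

Now the bonds, atom by atom. H6 passes from C6 to O1: H6-O1 is the new bond and H6-C6 is lost. C3-S7 breaks, which parts the sulfur fragment from the ring. C6-C3 rises to a double bond.

The geometries come from B3LYP-D3(BJ)/def2-SVP and stay the same at both levels; all energies are electronic energies in the gas phase; each reaction energy is taken between the separate, relaxed molecules of the two sides. This step's reaction energy reads 9.4 kcal/mol at B3LYP-D3(BJ)/def2-SVP and 15.4 kcal/mol at ωB97M-V/def2-TZVP: a shift of +6.0 kcal/mol. For this class (121 counted steps), shifts run from +4.6 kcal/mol to +7.3 kcal/mol in eight cases of ten, with a median of +6.0 kcal/mol; this step is among those counted and lies inside that span. On a further step of the class, its reaction energy at B3LYP-D3(BJ)/def2-SVP plus 6.0 kcal/mol stands for the one at ωB97M-V/def2-TZVP, give or take 1.4 kcal/mol (how far that span reaches from its median); the margin tells how well the one level can stand in for the other in this class, not how accurate either is. Worked on this step, 9.4 kcal/mol plus 6.0 kcal/mol makes 15.4 kcal/mol: the value at ωB97M-V/def2-TZVP, to the tenth; taken over unchanged, the value at B3LYP-D3(BJ)/def2-SVP would lie 6.0 kcal/mol from the one at ωB97M-V/def2-TZVP.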